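`[CH:3]#[N+:4][CH2-:7].c1ccc(CC[C:5]#[CH:9])cc1>>c1ccc(CC[C:5]2=[CH:9][CH2:7][N:4]=[CH:3]2)cc1`

`[CH:3]#[N+:4][CH2-:7].CCCC[C:5]#[CH:9]>>CCCC[C:5]1=[CH:9][CH2:7][N:4]=[CH:3]1`

The two reactions shown share their class: either one, taken from left to right as drawn, is a 1,3-dipolar cycloaddition of a nitrile ylide to an alkyne.

Both reactions start from one and the same nitrile ylide, in which C3 is triply bonded to N4 and N4 is singly bonded to the methylene carbon C7, with a formal positive charge on N4 and a formal negative charge on C7. Its partner on the left-hand side is a terminal alkyne whose triple bond joins C5 to C9, and C9 bears a hydrogen. The right-hand side of each reaction is a single molecule with a five-membered ring and no formal charges. The ring runs through C3, N4, C7, C9 and C5, in that order. The bonds C3-C5 and C7-C9 are new there. C5-C9 is drawn double on the right-hand side, and the carbon-nitrogen bond at C3 is drawn double as well, so both triple bonds are gone. The one group that is changed stands further off from these atoms, on both sides of each reaction: C5 carries a methylene carbon, and in the benzyl member that methylene bears a benzyl group, in the propyl member a propyl group.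

Structures are not part of the comparison: reactants and products are those of B3LYP-D3(BJ)/def2-SVP, and so are the harmonic frequencies; right-hand side less left-hand side, taken between the separate, relaxed molecules of the two sides: that is either member's reaction energy; the four reaction energies are computed at B3LYP-D3(BJ)/def2-SVP for the gas phase; lower means further towards the negative; at 1.0 kcal/mol or less apart, two reaction energies are too close to call; each free energy is that of ideal gases at 1 atm and 298.15 K; two molecules end as one in both reactions: translation and rotation are given up for vibration, a loss of entropy that the free energy counts and the electronic energy does not.

For the reaction energy in electronic energy the calculation returns -92.8 kcal/mol for the benzyl member and -91.5 kcal/mol for the propyl member; the two differ by 1.3 kcal/mol, with the benzyl member the lower.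

In free energy, -73.6 kcal/mol is computed as the reaction energy of the benzyl member, -73.0 kcal/mol as that of the propyl member: too close to call, the difference being 0.6 kcal/mol.

Subtracting the benzyl member's reaction energy from the propyl member's gives the energy of a formal exchange: the propyl member's reaction forwards, the benzyl member's backwards.

The shifts from electronic energy to free energy are +19.2 kcal/mol (the benzyl member) and +18.5 kcal/mol (the propyl member); with its sign, the difference is +1.3 kcal/mol before and +0.6 kcal/mol after the change, 0.7 kcal/mol apart.

For this class the count runs over 175 pairs, which draw on 187 reactions: this change of the kind of energy shifts a reaction energy by 19.3 kcal/mol and the difference within a pair by 0.4 kcal/mol, median sizes; in eight pairs out of ten the difference changes by at most 0.8 kcal/mol; ranking is possible in electronic energy for 99 pairs: in free energy the ranking comes out the same in 82, opposite in none, too close to call in 17; this pair was itself counted.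

If a further pair from the class is to be judged, the difference in free energy can be put equal to the one in electronic energy, a rule that is off by 0.8 kcal/mol or less eight times out of ten; the lower member stays the lower in 82 of 99 pairs that can be ranked; one reaction energy alone shifts by 19.3 kcal/mol in the median, at least double the 0.4 kcal/mol of a difference; the accuracy of the harmonic treatment is not what these counts test.

Carried over unchanged, this pair's difference would be off by 0.7 kcal/mol, within the 0.8 kcal/mol allowed; in electronic energy the lower reaction energy belongs to the benzyl member; in free energy the call is too close.

How often such an estimate holds was counted on some computed cases of the class; for further cases it may hold less often.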